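The forecaster saw the drawn structures and the bonds that change; it saw no energy, no length and no bond order from the calculation. Drawn with labels, the step is `CO/[CH:3]=[CH:6]/[CH2:9][B:5](C)C>>CO[C@@H:3]([CH:6]=[CH2:9])[B:5](C)C`.

The step drawn here, read from left to right, is a 1,3-borotropic shift of an allylboron compound.

What can be read off the drawing? In the reactant B5 carries two methyl groups and is bonded to C9, the methylene end of the chain. C3, at the other end, carries the methoxy group and a double bond to C6. In the product B5 stands on C3, beside the methoxy group, and the double bond lies between C6 and C9. So B5-C3 forms and B5-C9 breaks, while C9-C6 rises to a double bond and C6-C3 drops to a single bond.

How should boron make this journey? The forecaster pictured a closed bridge with B5 reaching across from C9 to C3. It reasoned that the empty boron orbital would take up electron density from C3 while the old bond to C9 loosened. The forecaster judged that this vacant orbital would make the bridge cheap. The parent shift without the methoxy group should then have an easy climb.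

What should the methoxy group on C3 do to that climb? The forecaster argued that the oxygen lone pair would be conjugated with the double bond in the reactant and would stabilize it. It expected this conjugation to be lost in the product, so the product should lie above the reactant. It also expected the oxygen to help C3 reach toward boron (probably a mistake, since in this enol ether the oxygen makes C6, not C3, the nucleophilic carbon), but it judged the energy balance to be the stronger effect. The forecaster concluded that the barrier would stand above the parent value.

What should the transition state look like? The forecaster reasoned that a less stable product would shift the transition state toward the product side. It expected a nearly symmetric bridge with B5-C3 the shorter of the two bonds. The forecaster judged such a structure central.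

How high is the climb in the calculation? Here the level is ωB97M-V/def2-TZVP//B3LYP-D3(BJ)/def2-SVP in the gas phase, the energies are given in free energy (low modes after Grimme, 1 M) and a barrier is counted from the reactant at its lowest located minimum, unless something else is named. Between the two ends of the step the calculation has a reaction energy that comes to 5.6 kcal/mol in free energy (low modes after Grimme, 1 M) between the reactant and the product, each at its lowest located minimum at ωB97M-V/def2-TZVP//B3LYP-D3(BJ)/def2-SVP in the gas phase. Over the path between them it finds a barrier that comes to 19.2 kcal/mol in free energy (low modes after Grimme, 1 M) above the reactant at its lowest located minimum at ωB97M-V/def2-TZVP//B3LYP-D3(BJ)/def2-SVP in the gas phase. The blind forecast of 17.0 kcal/mol for the barrier in free energy (low modes after Grimme, 1 M) above the reactant at its lowest located minimum at ωB97M-V/def2-TZVP//B3LYP-D3(BJ)/def2-SVP in the gas phase proved 2.2 kcal/mol too low.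

What are the two bonds to boron like at the top? The calculation locates a transition state with a single imaginary frequency of 301i cm-1, and of the stretching of the two forming and breaking bonds in the imaginary mode, B5-C9 makes up 77%.

The bond that forms ends as B5-C3 at 1.60 Å at the product end of the path, and the optimised structure has B5-C3 at 1.75 Å at the transition state. The forecast of 2.15 Å for B5-C3 proved 0.40 Å too long.

The bond that breaks begins as B5-C9 at 1.58 Å at the reactant end of the path, and the path then reaches B5-C9 at 1.94 Å at the transition state. The forecast of 2.25 Å for B5-C9 proved 0.31 Å too long.

How far have the bonds come at that point? Here the charges are IAO charges and the bond orders are of Wiberg's kind, in the IAO basis, at B3LYP-D3(BJ)/def2-SVP. Around boron stand B5-C3 with a bond order of 0.65 at the transition state and B5-C9 with a bond order of 0.50. Along the carbon chain come C9-C6 with a bond order of 1.37 and C6-C3 with a bond order of 1.17. B5-C3 has covered 68% of the way to its product bond order, and B5-C9 has covered 51% of the way to its product bond order. On average the two forming and breaking bonds stand at 59% of their change in bond order, with a synchronicity of 0.85 at the transition state. Along the path the bonds change in one stage. The blind forecast that the transition state would be central holds: this is a central transition state.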